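Take the two structures as drawn, and start with what sits on the atoms that react. In `C1CO[B:8]([CH2:7][CH:9]=[CH2:6])O1` the boron atom B8 carries two oxygens, which belong to a five-membered ring closed by a two-carbon bridge, and its remaining bond goes to the methylene carbon C7. C7 is joined to C9, and C9 has a double bond to the terminal methylene carbon C6. In `FC(F)[CH:5]=[O:3]` the carbonyl carbon C5 carries a hydrogen and a difluoromethyl group, and its double bond goes to O3.

The step drawn here, read from left to right, is an allylboration of an aldehyde.

Now set that beside `FC(F)[C@H:5]([CH2:6][CH:9]=[CH2:7])[O:3][B:8]1OCCO1`. What has to happen? C6-C5 forms, and B8-O3 forms. C7-B8 breaks. C6-C9 drops to a single bond, C9-C7 gains double-bond character, and O3-C5 drops to a single bond. So the three-carbon chain is joined to C5 through C6, the end that had no bond to boron, and C7 becomes an alkene carbon in the product. Boron keeps both of its ring oxygens and gains O3. In the transition state the reacting atoms form a ring of six atoms, a chair.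

So what is open? Where on the path does the transition state lie, and how high is it? Which of the changing bonds has come further there? And do the bonds change together or one after the other? Start with the count of stages: the path has a single stage.

Two conventions come in here. Unless something else is named, an energy here is an electronic energy at B3LYP-D3(BJ)/def2-SVP in the gas phase, and a barrier is counted from the complex of the two partners. For the bonds, the charges are IAO charges and the bond orders are of Wiberg's kind, in the IAO basis.

Now walk along the path with three distances in view. Look at B8 and its two neighbours in the ring, O3 and C7, and look at the gap between C6 and C5, along with the energy. 26% into the stretch of the path in which the bonds change, the electronic energy at B3LYP-D3(BJ)/def2-SVP in the gas phase stands at 7.0 kcal/mol above the complex of the two partners; C6-C5 is 2.63 Å long (bond order 0.11), B8-O3 is 1.85 Å long (0.37), C7-B8 is 1.62 Å long (0.86).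

Where is the top of the climb? The transition state lies at 37% of the stretch of the path in which the bonds change, and judged by how far the bond changes have come, the transition state is early. How high is that top? The computed climb comes out as a 7.7 kcal/mol barrier in electronic energy above the complex of the two partners at B3LYP-D3(BJ)/def2-SVP in the gas phase. Right beside it stands a 10.0 kcal/mol barrier in electronic energy above the complex of the two partners at ωB97M-V/def2-TZVP//B3LYP-D3(BJ)/def2-SVP in the gas phase.

Which bond has come further at that saddle point? B8-O3 is further along than C6-C5 at the transition state, and B8-O3 is further along than C7-B8 at the transition state. At the transition state, C6-C5 and C7-B8 are about equally far along.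

Now walk on over the top, and look once again at the two bonds at boron and at the gap between C6 and C5. 50% into the stretch of the path in which the bonds change, the electronic energy at B3LYP-D3(BJ)/def2-SVP in the gas phase stands at 6.4 kcal/mol above the complex of the two partners; C6-C5 is 2.21 Å long (bond order 0.38), B8-O3 is 1.56 Å long (0.68), C7-B8 is 1.73 Å long (0.67).

The point at 50% of that stretch is not the path's end: its energy stands 48.0 kcal/mol above the minimum at the product end of the path. The calculation gives a reaction energy of -41.6 kcal/mol in electronic energy between the minima at the two ends of the path at B3LYP-D3(BJ)/def2-SVP in the gas phase.

One question remains: do the bonds change together or one after the other? Along the way, B8-O3 is half changed at 41% of the stretch of the path in which the bonds change, C6-C5 is half changed at 56% of that stretch, and C7-B8 is half changed at 63% of that stretch. Along the path C7-B8 lags behind B8-O3.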